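At the reactant end of the path two separate molecules stand side by side: `C[N-:9][N+:2]#[C:6]c1ccc(F)cc1` and `C[C:3]#[CH:4]`. In the partner that holds the two nitrogen atoms, N9, N2 and C6 make a chain. N9 carries a methyl group and a formal negative charge, N2 in the middle carries a formal positive charge and is drawn with a triple bond to C6, and C6 bears the fluorophenyl ring. The other partner is propyne, in which C3 carries the methyl group and C4 carries a hydrogen atom, the two being joined by a triple bond.

The product `C[n:9]1[n:2][c:6](-c2ccc(F)cc2)[c:3](C)[cH:4]1` holds a ring of five atoms made of N9, N2, C6, C3 and C4. Reading the two drawings against each other gives the list of changes. The bond C6-C3 forms, and the bond N9-C4 forms. These are the two new links between the partners. The methyl-bearing carbon of the alkyne thus ends up next to the carbon that carries the aryl group, and the hydrogen-bearing carbon ends up next to the methylated nitrogen. Inside the partners the multiple bonds give way, and both formal charges of the chain are gone in the product as drawn. The reacting atoms form a ring of five atoms at the transition state.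

Three questions are open. Where on the path does the transition state lie? How high is it? And how do the two new bonds stand relative to each other along the way?

Two conventions are needed for the answers: bond orders are Wiberg bond orders in the IAO basis, and energies are given in electronic energy at B3LYP-D3(BJ)/def2-SVP in the gas phase, unless something else is named, and a barrier is counted from the complex of the two partners.

The place to look at is the top of the energy profile, and there the two gaps between the partners. In the calculation, at 22% of the stretch of the path in which the bonds change the electronic energy at B3LYP-D3(BJ)/def2-SVP in the gas phase is 12.2 kcal/mol above the complex of the two partners, with C6-C3 at 2.40 Å (bond order 0.20), N9-C4 at 2.34 Å (0.21). This is the saddle point itself: the transition state comes at 22% of the stretch of the path in which the bonds change. On its position, judged by how far the bond changes have come, the transition state is early. As for the two forming bonds there, N9-C4 and C6-C3 are about equally far along at the transition state.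

The height of this point is the barrier of the step. The path's own value is a barrier of 12.2 kcal/mol in electronic energy above the complex of the two partners at B3LYP-D3(BJ)/def2-SVP in the gas phase. A single-point energy on the same geometries gives a barrier of 14.0 kcal/mol in electronic energy above the complex of the two partners at ωB97M-V/def2-TZVP//B3LYP-D3(BJ)/def2-SVP in the gas phase.

Beyond the saddle point the question is how the two contacts C6-C3 and N9-C4 go on, and whether the path shows any pause. On the shape of the path, along the path the bonds change in one stage. The midpoints of the two bond changes locate them: C6-C3 reaches half of its change at 50% of the stretch of the path in which the bonds change, and N9-C4 reaches half of its change at 52% of that stretch. What remains to be looked at is the molecule in that region of the path, with its energy and the two distances across the closing ring: at 51% of the stretch of the path in which the bonds change the electronic energy at B3LYP-D3(BJ)/def2-SVP in the gas phase is 4.4 kcal/mol below the complex of the two partners, with C6-C3 at 2.01 Å (bond order 0.65), N9-C4 at 2.01 Å (0.62).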